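The forecaster saw the structures, the bonds that change, the level and the medium, and it saw no number from the calculation. The reaction as drawn is `c1(ccc([C@@H]2[C@@H](O[C@H](C)c3cc(cc(c3)C(F)(F)F)C(F)(F)F)CC[C@H]2[N:4](CC)CCC[CH2:9][Br:5])cc1)F>>CC[N+:4]1(CCC[CH2:9]1)[C@@H]1CC[C@@H]([C@H]1c1ccc(cc1)F)O[C@H](C)c1cc(cc(c1)C(F)(F)F)C(F)(F)F.[Br-:5]`. The drawing shows a displacement of bromide by an amine of the same chain, which closes a ring. N4 bears an ethyl group, a chain of four carbons ending in C9 and a carbon of a cyclopentane ring. The neighbour of that ring carbon carries a fluorophenyl group, and the next ring carbon carries an ether oxygen. N4-C9 forms and C9-Br5 breaks. The product holds a five-membered ring with a positively charged nitrogen, and bromide appears as an anion.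

The forecaster reasoned that a neutral molecule would give a separated cation and anion. It reasoned that in the gas phase only the attraction between these partners would stabilise the developing charge. The forecaster judged that this charge separation should push the barrier up. The forecaster expected bromide to be a good leaving group and expected the primary carbon C9 to be open to attack. The forecaster thought N4 would be a reasonably strong donor, and it thought the neighbouring fluorophenyl group would add some resistance to quaternisation. The tether should prevent a perfectly linear approach of nitrogen, carbon and bromine, and that bend should cost some energy. The forecaster reasoned that its barrier estimate should balance the charge separation against the favourable amine and leaving group. The forecaster reasoned that considerable bond breaking would be needed before the charge pair became favourable. It pictured a transition state with C9-Br5 stretched well beyond its normal length and N4-C9 substantially formed.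

Both geometries and energies were obtained with a neural network potential, OrbMol v2. Throughout, energies are gas-phase electronic energy, counted from the minimum on the reactant side. This step has a barrier that comes to 24.4 kcal/mol. The blind forecast of 23.0 kcal/mol for the barrier proved 1.4 kcal/mol too low. Next comes a -1.7 kcal/mol reaction energy between the minima at either end, with the products still together as an ion pair. The path began from one starting conformer.

GFN2-xTB gave the bond orders, of Wiberg's kind. The saddle point has an N4-C9 bond order of 0.34 at the saddle beside a C9-Br5 bond order of 0.54. The breaking bond comes next, and the reactant shows a C9-Br5 separation of 1.95 Å in the path's first minimum. The optimised saddle point shows C9-Br5 at 2.51 Å at the transition state. The guess of 2.55 Å for C9-Br5 lay 0.04 Å too long. For the forming bond, the product shows N4-C9 at 1.53 Å at the path's product end. The saddle point has N4-C9 of length 2.02 Å at the saddle. The guess of 2.08 Å for N4-C9 proved 0.06 Å too long. The potential aims to copy ωB97M-V with def2-TZVPD.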